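How do the endo and exo paths of this aldehyde and this spiro diene differ, and what barrier does each path have?

Let us start with the drawings, before any energy comes in. One molecule is `C1CC12[CH:4]=[CH:1][CH:5]=[CH:8]2`, a five-membered ring with two double bonds: C4 and C1 share one, and C5 and C8 share the other. The remaining ring carbon stands between C4 and C8. It is also a member of a cyclopropane ring, so the two rings share that one atom. Each of C4, C1, C5 and C8 carries one hydrogen. The other molecule is `CCC[CH:3]=[O:2]`, an aldehyde. Its carbon C3 carries a propyl group and one hydrogen, and O2 is double-bonded to C3.

Now put the two together: `C1CC12[CH:4]=[CH:1][CH:5]=[CH:8]2.CCC[CH:3]=[O:2]>>CCC[C@H:3]1[C@@H:4]2C3(CC3)[C@@H:8]([CH:5]=[CH:1]2)[O:2]1`. C4-C3 forms, and C8-O2 forms. C3-O2 drops to a single bond, C4-C1 drops to a single bond, C5-C8 drops to a single bond, and C1-C5 rises to a double bond. In the product C4 and C8 are joined by three links: the spiro carbon, the pair C3 and O2, and the pair C1 and C5.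

Both paths make these same bonds. They go by different names, endo and exo, and the propyl group on C3 is the reference for the name. The endo path ends in `CCC[C@@H:3]1[O:2][C@@H:8]2[CH:5]=[CH:1][C@H:4]1C21CC1`, and the exo path ends in `CCC[C@H:3]1[O:2][C@@H:8]2[CH:5]=[CH:1][C@H:4]1C21CC1`. The two drawings differ at C3 alone.

What would one expect from the structures by themselves? The forecaster reasoned that the propyl chain would bring no pi system to either path. An exo propyl chain would have to pass the cyclopropane methylene that faces the aldehyde. An endo propyl chain would stand close to the diene hydrogens. The forecaster judged that these effects would roughly cancel and that the two barriers would come out about the same.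

Here the level is ωB97M-V/def2-TZVP//B3LYP-D3(BJ)/def2-SVP in the gas phase, energies are told in electronic energy and a barrier is measured from the separated molecules, save where something else is named. For the two heights, the blind forecast that the two barriers would come out about the same does not hold: the barrier in electronic energy above the separated molecules at ωB97M-V/def2-TZVP//B3LYP-D3(BJ)/def2-SVP in the gas phase on the endo path, 23.7 kcal/mol, is lower than that on the exo path, 26.1 kcal/mol. The blind forecast of 0.5 kcal/mol for the gap between the two barriers in electronic energy above the separated molecules at ωB97M-V/def2-TZVP//B3LYP-D3(BJ)/def2-SVP in the gas phase came out 1.9 kcal/mol too small.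

Where does that leave the fork? The endo path is favoured over the exo path, of the paths computed: the barrier in electronic energy above the separated molecules at ωB97M-V/def2-TZVP//B3LYP-D3(BJ)/def2-SVP in the gas phase of the endo path lies 2.4 kcal/mol below that of the exo path. For the two products, the reaction energy in electronic energy between the separate, relaxed molecules of the two sides at ωB97M-V/def2-TZVP//B3LYP-D3(BJ)/def2-SVP in the gas phase on the exo path, -6.6 kcal/mol, and that on the endo path, -6.9 kcal/mol, are about the same.

What do the two transition states look like? Both hold the same reacting atoms, and at each of them these atoms form a ring of six atoms. The bond orders are of Wiberg's kind, in the IAO basis, at B3LYP-D3(BJ)/def2-SVP. Read in those terms, the transition state is central in both paths. Turning to the two new bonds, at the endo transition state, C4-C3 is further along than C8-O2, and at the exo transition state, C4-C3 is further along than C8-O2. Set side by side, the two paths are about the same in the mean share of their change in bond order that the two forming bonds have made, the share of its change in bond order that C4-C3 has made, the share of its change in bond order that C8-O2 has made and the synchronicity, all at the transition state.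

One more pair of barriers belongs beside these: the barrier in electronic energy above the separated molecules at B3LYP-D3(BJ)/def2-SVP in the gas phase on the endo path, 20.9 kcal/mol, is lower than that on the exo path, 22.5 kcal/mol.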